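`FC(F)(F)[C:4](/[CH:7]=[CH:2]\[CH:3]=[CH2:6])=[C:1]=[O:5]`

A trifluoromethyl group sits on C4, the carbon bonded to the ketene carbon C1, in the reaction `FC(F)(F)[C:4](/[CH:7]=[CH:2]\[CH:3]=[CH2:6])=[C:1]=[O:5]>>FC(F)(F)[C:4]1=[CH:7][CH:2]=[CH:3][CH2:6][C:1]1=[O:5]`. The step drawn here, read from left to right, is a six-electron ring closure of a dienylketene to a cyclohexa-2,4-dienone. The reactant `[CH2:6]=[CH:3]/[CH:2]=[CH:7]\[C:4](=[C:1]=[O:5])C(F)(F)F` is an open-chain ketene in which C1 is doubly bonded to both C4 and O5 and is bare of hydrogen. C4 also bears the dienyl chain, which ends at C6, a methylene carbon with two hydrogens that is doubly bonded to C3. The atoms C1 and C6 stand at the two ends of this unsaturated carbon chain. The product `[O:5]=[C:1]1[CH2:6][CH:3]=[CH:2][CH:7]=[C:4]1C(F)(F)F` is a cyclic ketone with a six-membered carbon ring. C1-C6 forms as the one new bond of the step, joining the ketene carbon to the methylene end of the chain. On the product side, C1 is the carbonyl carbon of the ring, and C6 is a saturated ring carbon. C1-C4 drops to a single bond, placing the trifluoromethyl-bearing carbon beside the carbonyl carbon. C7-C2 drops to a single bond. C3-C6 drops to a single bond. C4-C7 rises to a double bond. C2-C3 rises to a double bond. A reaction energy here is the product side's energy less the reactant side's, taken between the reactant and the product, each at its lowest located minimum; the geometries, the harmonic frequencies and the energies all come from one level, B3LYP-D3(BJ)/def2-SVP in the gas phase; throughout this class one molecule becomes another; 298.15 K, every species an ideal gas at 1 atm. A correction of +3.2 kcal/mol leads from this step's reaction energy of -27.3 kcal/mol in electronic energy to -24.1 kcal/mol in free energy. Zero-point energy and thermal enthalpy give +0.8 kcal/mol of the correction, the entropy term +2.4 kcal/mol. For the 14,077 computed steps of whatever class in which one molecule becomes another, the largest with 26 non-hydrogen atoms, the corrections centre on a median of 0.0 kcal/mol, with four in five between -1.7 kcal/mol and +2.8 kcal/mol; so a step of no known class is estimated by its electronic reaction energy unchanged, with 2.8 kcal/mol as the margin. Set apart as this class, 127 counted steps show a median correction of +3.4 kcal/mol, with +2.6 kcal/mol to +4.3 kcal/mol for four in five; this step lies inside that range. Knowing the class sharpens the estimate: add 3.4 kcal/mol to the electronic reaction energy of a further step to reach the one in free energy, margin 0.9 kcal/mol (how far that range reaches from its median); neither margin says how accurate a reaction energy is at this level: each measures the spread of the correction. On this step the coarser rule adds nothing: -27.3 kcal/mol against -24.1 kcal/mol computed, 3.2 kcal/mol apart, outside the coarser rule's margin of 2.8 kcal/mol. By the class's median, -27.3 kcal/mol plus 3.4 kcal/mol, the estimate for this step is -23.9 kcal/mol: a gap of 0.2 kcal/mol to the computed -24.1 kcal/mol, inside the class's margin of 0.9 kcal/mol; the nearer estimate is the class's.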